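The problem as it is set concerns a single fragmentation step, `[H]/N=[CH:5]\[CH2:7][NH:4][O:6]C>>[NH:4]=[CH2:7].[H]/N=[CH:5]\[O:6]C`. How high is the barrier, and what are the lengths of C5-O6, C7-C5 and N4-O6 at the transition state? On the convention of the answer: what follows is electronic energy at B3LYP-D3/TZVP in the gas phase wherever nothing else is named, with each barrier counted from the reactant as the data set optimised it on its own. The RGD1 data set gives the energies, at B3LYP-D3/TZVP; ours, on the set's geometries, are the bond orders and charges, at B3LYP-D3(BJ)/def2-SVP; the set assigned the saddle point to this reaction with a trained classifier, and it reports no path followed from it at a DFT level.

The solution begins with the drawn structures. In the reactant `[H]/N=[CH:5]\[CH2:7][NH:4][O:6]C` the methylene carbon C7 stands between the imine carbon C5 and the amine nitrogen N4, and N4 carries the methoxy oxygen O6. On the product side there are two molecules, `[CH2:7]=[NH:4]` and `[H]/N=[CH:5]\[O:6]C`. Setting the two sides against each other, C5-O6 forms, C7-C5 breaks and N4-O6 breaks, while C7-N4 rises to a double bond. The four atoms C5, C7, N4 and O6 make up a ring of four atoms at the saddle point, so the methoxy group is handed from nitrogen to carbon within one molecule.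

What would one say from the structures alone? The forecaster reasoned that a weak nitrogen-oxygen bond and a carbon-carbon single bond are exchanged for a strong carbon-oxygen bond and a new carbon-nitrogen pi bond, so that the exchange should favour the products. The forecaster argued that the imine nitrogen could take up electrons as the carbon-carbon bond breaks, and that the oxygen could be delivered with its lone pair to the imine carbon. Against this the forecaster thought that a four-centre arrangement with two sigma bonds breaking and one forming would be costly, and that the nitrogen-oxygen bond would have to stretch considerably before the oxygen could bridge. The barrier was therefore expected to stand above those of rearrangements through wider rings. The forecaster pictured a long forming carbon-oxygen contact and a strongly stretched carbon-carbon bond at the transition state.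

The first question is the height of the saddle point. For this case the calculation gives a 63.9 kcal/mol barrier in electronic energy at B3LYP-D3/TZVP in the gas phase (above the reactant as the data set optimised it on its own). On the barrier: the blind forecast of 43.0 kcal/mol for the barrier in electronic energy at B3LYP-D3/TZVP in the gas phase (above the reactant as the data set optimised it on its own) was 20.9 kcal/mol too low. The balance between the two sides comes out as a reaction energy of -20.4 kcal/mol in electronic energy at B3LYP-D3/TZVP in the gas phase (between the molecules of the two sides, each as the data set optimised it on its own). For the back reaction the calculation gives a reverse barrier of 84.3 kcal/mol in electronic energy at B3LYP-D3/TZVP in the gas phase (above the separate products, each as the data set optimised it on its own).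

The second question is the geometry of the four-membered ring. The calculated saddle point shows 1.79 Å for C5-O6 and 1.76 Å for C7-C5 and 1.98 Å for N4-O6 at the transition state. On the forming bond: the forecast of 1.95 Å for C5-O6 was 0.16 Å too long. On the carbon-carbon bond: the forecast of 2.00 Å for C7-C5 was 0.24 Å too long.

The third question is how far each bond has changed in that one picture. For the terms used: bond orders are Wiberg bond orders in the IAO basis and charges are IAO charges, at B3LYP-D3(BJ)/def2-SVP on the data set's geometries. On the two breaking bonds: C7-C5 has made 35% of its change in bond order at the transition state, and N4-O6 has made 54% of its change in bond order. For the forming bond, C5-O6 has made 45% of its change in bond order. The comparison of the two breaking bonds is given directly: at the transition state, C7-C5 is less advanced than N4-O6. The bond that becomes the new imine appears as C7-N4 with a bond order of 1.31 at the transition state. As to the position of the whole: on average the three forming and breaking bonds stand at 45% of their change in bond order, and the saddle point is central. The calculation also gives a synchronicity of 0.89 at the transition state.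

In short: a barrier of 63.9 kcal/mol in electronic energy at B3LYP-D3/TZVP in the gas phase (above the reactant as the data set optimised it on its own); C5-O6 at 1.79 Å and C7-C5 at 1.76 Å and N4-O6 at 1.98 Å at the transition state.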